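Two bonds have to be made in `COc1ccc([C:1]#[N+:7][CH2-:9])cc1.C[C:8]#[CH:2]>>COc1ccc([C:1]2=[N:7][CH2:9][CH:2]=[C:8]2C)cc1`, C1-C8 and C9-C2, and C8-C2 has to drop to a double bond. As drawn, from left to right, this step is a 1,3-dipolar cycloaddition of a nitrile ylide to an alkyne. The nitrile ylide `[CH2-:9][N+:7]#[C:1]c1ccc(OC)cc1` is a chain of three heavy atoms, C1, N7 and C9, with a substituted benzene ring on C1. That ring carries a methoxy group in the para position. As drawn, C1 and N7 are joined by a triple bond, and N7 bears the formal positive charge. C9 is a methylene end attached to N7, and it bears the formal negative charge. The alkyne `[CH:2]#[C:8]C` is propyne. Its terminal carbon, C2, bears one hydrogen, and its internal carbon, C8, bears a methyl group. The drawing pairs the two ends of the ylide with the two alkyne carbons in one particular way: C1, the carbon with the benzene ring, is joined to C8, the carbon with the methyl group, and C9 is joined to C2, the carbon with the hydrogen. The product `COc1ccc([C:1]2=[N:7][CH2:9][CH:2]=[C:8]2C)cc1` holds a new five-membered ring made up of C1, N7, C9, C2 and C8. In that ring a double bond joins C1 and N7 and another joins C2 and C8, and both formal charges are gone. C1 now bears the benzene ring, C8 the methyl group, C9 two hydrogens and C2 one hydrogen. Electronic energies in the gas phase, barriers from the separated molecules; both levels on geometries from B3LYP-D3(BJ)/def2-SVP. Between M06-2X/def2-TZVP and ωB97M-V/def2-TZVP this step's barrier moves by -0.6 kcal/mol: from 10.6 kcal/mol to 10.0 kcal/mol. The 50 steps of its class computed alike show -0.3 kcal/mol in the median for that change, eight of ten between -0.8 kcal/mol and +0.2 kcal/mol: this step lies inside that span. The class's median move, -0.3 kcal/mol, is small: what counts on a next step of this class computed alike is the allowance: the barrier at M06-2X/def2-TZVP with the median added came within 0.5 kcal/mol of the barrier at ωB97M-V/def2-TZVP in eight of ten or more of these steps. For this step the sum is 10.3 kcal/mol and the barrier at ωB97M-V/def2-TZVP 10.0 kcal/mol: 0.3 kcal/mol apart, within the allowance; taken as it is, the barrier at M06-2X/def2-TZVP misses that at ωB97M-V/def2-TZVP by 0.6 kcal/mol; this step is one of the 50 steps counted.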